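How high is the barrier for `C[C:7]#[N+:3][CH2-:8].C[C:9]#[C:5]C>>C[C:7]1=[N:3][CH2:8][C:5](C)=[C:9]1C`, and how much does that number depend on the level of theory?

Two bonds have to form, C7-C9 and C8-C5, and none is drawn as breaking. C9-C5, a triple bond in `C[C:9]#[C:5]C`, drops to a double bond. In `[CH2-:8][N+:3]#[C:7]C` the carbon-nitrogen triple bond ends as a double bond, and the formal charges on N3 and C8 are gone in the product. C7, N3, C8, C5 and C9 then make up the ring of five atoms in `CC1=NCC(C)=C1C`.

As drawn, from left to right, this step is a 1,3-dipolar cycloaddition of a nitrile ylide to an alkyne.

The saddle point of this step and the minima on both sides were optimised at B3LYP-D3(BJ)/def2-SVP, and every other level here is a single point on those geometries. How high is the barrier at the level of the geometries? What is the reaction energy there? And what does each single point make of the same structures?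

Let us settle the convention for what comes next: unless the sentence names something else, read every energy as electronic energy at B3LYP-D3(BJ)/def2-SVP in the gas phase and every barrier as measured from the separated molecules. The step carries a barrier that comes to 9.7 kcal/mol in electronic energy above the separated molecules at B3LYP-D3(BJ)/def2-SVP in the gas phase. The whole reaction comes with a -90.6 kcal/mol reaction energy in electronic energy between the separate, relaxed molecules of the two sides at B3LYP-D3(BJ)/def2-SVP in the gas phase.

Now change one thing at a time, and start by taking off the dispersion term while the basis set stays. The calculation then has a barrier that comes to 15.9 kcal/mol in electronic energy above the separated molecules at B3LYP/def2-SVP//B3LYP-D3(BJ)/def2-SVP in the gas phase. For the whole reaction it gives a -83.3 kcal/mol reaction energy in electronic energy between the separate, relaxed molecules of the two sides at B3LYP/def2-SVP//B3LYP-D3(BJ)/def2-SVP in the gas phase. At B3LYP-D3(BJ)/def2-SVP, in electronic energy, the D3(BJ) dispersion term lowers the barrier, counted from the separated molecules, by 6.2 kcal/mol.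

Next, keep the dispersion term and change the basis set instead. This single point comes to a barrier that comes to 8.1 kcal/mol in electronic energy above the separated molecules at B3LYP-D3(BJ)/6-31G(d)//B3LYP-D3(BJ)/def2-SVP in the gas phase. Its figure for the whole reaction is a -94.7 kcal/mol reaction energy in electronic energy between the separate, relaxed molecules of the two sides at B3LYP-D3(BJ)/6-31G(d)//B3LYP-D3(BJ)/def2-SVP in the gas phase. From B3LYP-D3(BJ)/def2-SVP to B3LYP-D3(BJ)/6-31G(d)//B3LYP-D3(BJ)/def2-SVP the barrier, counted from the separated molecules, falls by 1.6 kcal/mol; both barriers are in electronic energy in the gas phase.

What happens when both changes are made at once? The calculation then arrives at a barrier that comes to 14.3 kcal/mol in electronic energy above the separated molecules at B3LYP/6-31G(d)//B3LYP-D3(BJ)/def2-SVP in the gas phase. The whole reaction stands at a -87.4 kcal/mol reaction energy in electronic energy between the separate, relaxed molecules of the two sides at B3LYP/6-31G(d)//B3LYP-D3(BJ)/def2-SVP in the gas phase. From B3LYP-D3(BJ)/def2-SVP to B3LYP/6-31G(d)//B3LYP-D3(BJ)/def2-SVP the barrier, counted from the separated molecules, rises by 4.6 kcal/mol; both barriers are in electronic energy in the gas phase.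

The last single point uses another functional and another basis set. On the same structures it yields a barrier that comes to 13.6 kcal/mol in electronic energy above the separated molecules at ωB97X-D/def2-TZVP//B3LYP-D3(BJ)/def2-SVP in the gas phase. For the whole reaction it yields a -93.8 kcal/mol reaction energy in electronic energy between the separate, relaxed molecules of the two sides at ωB97X-D/def2-TZVP//B3LYP-D3(BJ)/def2-SVP in the gas phase. From B3LYP-D3(BJ)/def2-SVP to ωB97X-D/def2-TZVP//B3LYP-D3(BJ)/def2-SVP the barrier, counted from the separated molecules, rises by 3.9 kcal/mol; both barriers are in electronic energy in the gas phase.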